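`COC/[CH:5]=[S+:8]/[O-:2].CC(=O)[C:9]#[CH:1]`

Five atoms, C5, S8, O2, C9 and C1, make up the ring of reacting atoms at the saddle point of the step `COC/[CH:5]=[S+:8]/[O-:2].CC(=O)[C:9]#[CH:1]>>COC[C@H:5]1[S:8][O:2][C:9](C(C)=O)=[CH:1]1`. The two partners are `COC/[CH:5]=[S+:8]/[O-:2]` and `[CH:1]#[C:9]C(C)=O`. In the sulfur-bearing partner, C5 carries one hydrogen and a methoxymethyl group and is doubly bonded to S8. S8 bears a formal positive charge and is singly bonded to O2, which bears a formal negative charge. These three atoms form a chain with S8 in the middle, and C5 and O2 are its two ends. In the other partner, C1 is the terminal carbon of the alkyne and keeps its hydrogen, while C9 is the internal carbon and bears an acetyl group. A triple bond joins these two carbons.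

Reading across the arrow, the ends of the chain meet the ends of the triple bond: C5 pairs with C1, and O2 pairs with C9. C5-C1 forms, and O2-C9 forms. C5-S8 drops to a single bond, and C1-C9, triple in the reactant, stands as a double bond in the product. The formal charges drawn on S8 and O2 are gone in the product, and S8-O2 is drawn as a single bond on both sides of the arrow. The product is a ring of five atoms as drawn, running from C5 to S8, O2, C9 and C1 and back to C5. The acetyl group stands on C9, next to O2. C5 now carries four different groups and is drawn with one configuration. What the drawings leave open is the height of the barrier.

No structure was relaxed in a solvent: each number there rests on single points at the gas-phase geometries and is set against the gas phase; energies are electronic, at B3LYP-D3(BJ)/def2-SVP, the barrier counted from the complex of the two partners; 0.5 kcal/mol or less counts as about the same. For the passage through this saddle point, the calculation gives a barrier of 15.0 kcal/mol in the gas phase. Acetonitrile lowers the barrier by 1.3 kcal/mol in the conductor-like model and lowers it by 2.1 kcal/mol in SMD. Toluene lowers the barrier by 0.6 kcal/mol in the conductor-like model and lowers it by 1.2 kcal/mol in SMD. The acetyl group and the methoxymethyl group lie outside the drawn ring of the product. Acetonitrile leaves the barrier 0.7 kcal/mol below where toluene leaves it, both in the conductor-like model. The ketone oxygen of the acetyl group stays outside the bonds that change. The charges are IAO charges. The labelled atoms are C5, the carbon bearing the methoxymethyl group, S8 and O2 of the sulfur-bearing partner, and C1 and C9 of the triple bond; at them C5-C1 and O2-C9 form, C5-S8 drops to a single bond, and C1-C9 passes from triple to double as drawn. Signs aside, the labelled atoms bear 0.34 e less charge at the transition state than at the reactant end of the path. In every 100 steps computed alike whose labelled atoms bear over 0.10 e less charge, signs aside, at the transition state, acetonitrile in the conductor-like model lowers the barrier in 31, raises it in 32 and leaves it about the same in 37: this step belongs to the 31 with the lower barrier; in SMD acetonitrile lowers this step's barrier. This step's gas-phase barrier is better taken from ωB97M-V/def2-TZVP, which on the same geometries gives 23.7 kcal/mol.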